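`c1ccc(CCSC[C:6](c2c[nH]c3ccccc23)=[O:7])cc1.[IrH+:5]<-1<-2<-3<-45(<-[c]6([c]4(C)[c]1(C)[c-]3(C)[c]62C)C)<-[NH:1](CC[O:4]5)C`

A: Here a ketone, with an indole ring and a thioether chain ending in a phenyl ring on C6, meets an iridium hydride complex: `c1ccc(CCSC[C:6](c2c[nH]c3ccccc23)=[O:7])cc1.[IrH+:5]<-1<-2<-3<-45(<-[c]6([c]4(C)[c]1(C)[c-]3(C)[c]62C)C)<-[NH:1](CC[O:4]5)C>>c1ccc(CCSC[C@@H:6](c2c[nH]c3ccccc23)[OH:7])cc1.[Ir+:5]1<-2<-3<-4<-5(<-[c]6([c]5(C)[c]4(C)[c-]3(C)[c]26C)C)[N:1](CC[O:4]1)C`. In the drawing C6-H5 and O7-H1 form, and Ir5-H5 and N1-H1 break.

B: In kind, the step is a transfer of two hydrogens, one from iridium and one from nitrogen, to a carbonyl group.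

A: And what sits on the metal?

B: The ligands of Ir5 at the start include pentamethylcyclopentadienyl and an amino alkoxide. H5 sits on Ir5, and H1 sits on N1, which also carries a methyl group. N1 and O4 share a five-membered ring with Ir5. The whole is neutral, as the charges drawn on the metal and on its ring cancel.

A: Both geometries and energies were produced by OrbMol v2, which is a neural network potential. At the start and at the end the two drawn molecules form one complex.

B: The forecaster saw the structures, the type of step, the method and a remark on the start, and no number. The forecaster reasoned that the ring and O4 enriched the hydride on Ir5, favouring its delivery to C6, while the acidic proton H1 held O7 by a hydrogen bond and kept the ketone in the outer sphere, off the metal. H5 was pictured moving well ahead, with H1 trailing, perhaps past the saddle point, as O7 took on alkoxide character. The indole nitrogen was judged to push electron density through the ring into the carbonyl, as in a vinylogous amide, making the ketone a poor electrophile and raising the barrier, though O7 gained as an acceptor and the thioether arm added only minor contacts. On the product side, a new carbon-hydrogen bond and an alcohol were weighed against an unsaturated amido metal and lost conjugation, with some recovery from hydrogen bonding, and the forecaster settled on a mildly uphill step. From that uphill character the forecaster expected a somewhat late saddle point.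

A: OrbMol v2 aims to copy ωB97M-V/def2-TZVPD; a small network trained at this level on like steps corrected its electronic energies.

B: Now the energies. The zero is the starting minimum, with gas-phase electronic energy.

A: The path climbs to a saddle point 21.7 kcal/mol above the start. One arrangement and conformer of the partners was followed, and a lower one may exist.

B: The guess for the barrier, 13.0 kcal/mol, lay 8.7 kcal/mol too low. The step ends 8.7 kcal/mol above its start, which leaves 13.0 kcal/mol for the reverse step. On the end minus the start the forecaster named 6.0 kcal/mol, which is 2.7 kcal/mol too low. Zero-point energy is not part of the electronic energies, and a hydrogen moves in this step.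

A: Where does the hydride stand?

B: At the transition state the hydride lies nearer to carbon than to the metal but still bridges both, and the proton is on the move. C6-H5 passes from 1.20 Å in the transition state to 1.10 Å at the end. The guess of 1.50 Å for C6-H5 at the saddle came out 0.30 Å too long. Ir5-H5 goes from 1.60 Å at the start to 1.99 Å at the saddle point. For Ir5-H5 at the saddle point the guess came to 1.76 Å, 0.23 Å too short. The angle Ir5-H5-C6 is 156° in the transition structure.

A: And the proton?

B: N1-H1 is 1.02 Å at the start and 1.15 Å in the transition state. O7-H1 is 0.98 Å at the end. The saddle-point length of O7-H1 is left out, as the method fixes it less well.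

A: What happens in the carbonyl group?

B: At the saddle point O7-C6 comes to 1.34 Å; it is 1.23 Å at the start and 1.42 Å at the end.

A: And the two atoms of the five-membered ring on the metal?

B: At the transition state Ir5-N1 comes to 2.10 Å; it is 2.16 Å at the start and 1.97 Å at the end. Ir5-O4 runs from 2.06 Å at the start to 2.00 Å at the saddle and to 1.96 Å at the end.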